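`N[CH:9](/[CH:3]=[CH:4]\[NH2:6])[CH3:8]`

Start with what sits where in the drawing. C9 is a saturated carbon with four substituents: an amino group, a hydrogen, the methyl carbon C8 and the alkene carbon C3. C3 is double-bonded to C4, and C4 carries the second nitrogen, N6, an amino group with two hydrogens, one of them named H6. N6 and C8 are not bonded to each other; between them lie C4, C3 and C9. C3, C4 and C9 each carry one hydrogen, in the reactant and in the product alike.

Drawn out, the reaction is `N[CH:9](/[CH:3]=[CH:4]\[NH2:6])[CH3:8]>>[H]/[N:6]=[CH:4]/[CH:3]=[CH:9]/N.[CH4:8]`.

Reading across the arrow, one molecule gives two: the chain keeps C9, C3, C4 and both nitrogens, and the methyl carbon leaves with H6 as methane. The methyl carbon has three hydrogens of its own in the reactant and takes H6 as its fourth. C8-H6 forms, while N6-H6 and C8-C9 break. C4-N6 rises to a double bond, C4-C3 drops to a single bond and C3-C9 rises to a double bond. That makes two bonds that break and one that forms, with three more changing order. The amino group on C9 stays where it is. At the transition state the reacting atoms form a ring of six atoms: H6, N6, C4, C3, C9 and C8.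

Now what one would expect from the structures alone. The forecaster reasoned that a strong carbon-carbon single bond to an unactivated methyl group would be costly to break. The forecaster argued that the methyl carbon would be a poor acceptor for a hydrogen, with no electronic reason to take it. Both costs should land on the barrier. Inside the step the forecaster expected the hydrogen transfer to be more advanced than the heavy-atom cleavage. The forecaster pictured H6 partly bound to C8 at a moment when C8-C9 would only be stretched. It reasoned that the light hydrogen would move readily and that the carbon-carbon bond would be the last to yield. The forecaster judged that the transition state would be central. It expected a path in one stage with no intermediate.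

Now the path itself. Bookkeeping for my later self: barriers are counted from the minimum at the reactant end of the path; unless something else is named they are given in electronic energy, in the gas phase, at B3LYP-D3(BJ)/def2-SVP. For the bonds, the charges are IAO charges and the bond orders are of Wiberg's kind, in the IAO basis. The three bonds to watch are C8-H6, N6-H6 and C8-C9. The reactant side of the stretch gives an opening look at them: at 2% of the stretch of the path in which the bonds change the electronic energy at B3LYP-D3(BJ)/def2-SVP in the gas phase is 19.6 kcal/mol above the minimum at the reactant end of the path, with C8-H6 at 2.08 Å (bond order 0.02), N6-H6 at 1.00 Å (0.88), C8-C9 at 1.82 Å (0.89).

How high is the top of the path? The calculation gives a barrier in electronic energy above the minimum at the reactant end of the path at B3LYP-D3(BJ)/def2-SVP in the gas phase that comes to 47.3 kcal/mol. Beside it stands a barrier in electronic energy above the minimum at the reactant end of the path at ωB97M-V/def2-TZVP//B3LYP-D3(BJ)/def2-SVP in the gas phase that comes to 55.6 kcal/mol. The blind forecast of 63.0 kcal/mol for the barrier in electronic energy above the minimum at the reactant end of the path at B3LYP-D3(BJ)/def2-SVP in the gas phase lies 15.7 kcal/mol over the calculated value.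

Where on the path does that top sit? The transition state lies at 59% of the stretch of the path in which the bonds change. The blind forecast that the transition state would be central holds: judged by how far the bond changes have come, the transition state is central. Regarding the shape of the path, the forecast that the path would run in one stage holds: the path runs in one stage.

Do the bonds change together or one after the other? Take the two bonds to H6: along the path N6-H6 and C8-H6 change together. C8-C9 is further along than C8-H6 at the transition state, and at the transition state, N6-H6 is less advanced than C8-C9. So the guess that the hydrogen transfer would be more advanced than the heavy-atom cleavage does not hold at the transition state. As to the sequence, the blind forecast that C8-H6 would change before C8-C9 along the path has the numbers leaning against it: they put C8-C9 ahead, though not by enough on every measure for a firm call.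

Past the top, the same three bonds again: at 76% of the stretch of the path in which the bonds change the electronic energy at B3LYP-D3(BJ)/def2-SVP in the gas phase is 29.7 kcal/mol above the minimum at the reactant end of the path, with C8-H6 at 1.14 Å (bond order 0.79), N6-H6 at 1.60 Å (0.16), C8-C9 at 2.48 Å (0.06). At 76% of that stretch the path is not yet at its end: the energy there lies 25.9 kcal/mol above the minimum at the product end of the path. The step carries a 3.8 kcal/mol reaction energy in electronic energy between the minima at the two ends of the path at B3LYP-D3(BJ)/def2-SVP in the gas phase.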